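Look at the reaction as drawn: `C[Si](C)(C)C[C:9]#[N+:5][N-:3][CH:4]=[CH2:8]>>C[Si](C)(C)C[C:9]1=[N:5][N:3]=[CH:4][CH2:8]1`. What sits at the reacting atoms? C9 carries no hydrogen, and its one substituent is a methylene group that bears a trimethylsilyl group, which places the silicon two bonds away from C9. At the other end, C8 is a methylene end with two hydrogens, and its neighbour C4 carries one hydrogen. Between these carbons stand the two nitrogens, N3 and N5, which carry neither hydrogen nor any other group.

As drawn, from left to right, this step is a 1,5-electrocyclisation of an N-vinyl nitrile imine.

What do you have in the reactant, then? You have an open chain of five atoms: C9, N5, N3, C4, C8. C9-N5 is drawn as a triple bond, C4-C8 as a double bond, and N3 is joined to N5 and to C4 by single bonds. N5 bears a formal positive charge and N3 a formal negative charge.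

Which atoms have to meet? The two ends of the chain, C9 and C8. C9-C8 is the one bond that forms in this step, and no bond breaks. What happens to the bonds in between? N3-C4 rises to a double bond, and C4-C8 drops to a single bond. C9-N5, triple in the reactant, is drawn double in the product. N3-N5 is drawn single on both sides.

The product is a five-membered ring with no formal charge. C8 is now a ring methylene bonded to C9, C4 keeps its one hydrogen, and C9 holds on to the trimethylsilylmethyl group as a ring carbon.

Gas phase, electronic energies, barriers from the reactant at its lowest located minimum; the geometries come from B3LYP-D3(BJ)/def2-SVP. The barrier of this step: 16.7 kcal/mol at B3LYP-D3(BJ)/def2-SVP; 13.1 kcal/mol at ωB97M-V/def2-TZVP; the move, -3.6 kcal/mol. Its class, 52 steps computed alike, has a median of -3.2 kcal/mol for that change, with eight of ten from -4.3 kcal/mol to -2.9 kcal/mol: this step lies inside that span. A next step of this class computed alike: its barrier at B3LYP-D3(BJ)/def2-SVP plus the class's median, give or take 1.1 kcal/mol, is what to expect at ωB97M-V/def2-TZVP: it held in eight of ten or more of these steps. On this step itself 16.7 kcal/mol with the median added gives 13.5 kcal/mol, 0.4 kcal/mol from the 13.1 kcal/mol at ωB97M-V/def2-TZVP: within that allowance; taken as it is, the barrier at B3LYP-D3(BJ)/def2-SVP misses that at ωB97M-V/def2-TZVP by 3.6 kcal/mol; this step is one of the 52 steps counted.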